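The reacting atoms form a ring of five atoms, and the reaction as drawn identifies them: `C1CC1[N+:7](=[CH2:6])[O-:3].C1COC([C:4]#[CH:5])O1>>C1COC([C:4]2=[CH:5][CH2:6][N:7](C3CC3)[O:3]2)O1`. Three of the five come from the left-hand partner `[CH2:6]=[N+:7]([O-:3])C1CC1`: the methylene carbon C6, the nitrogen N7 and the oxygen O3. N7 carries the formal positive charge, a cyclopropyl group, a double bond to C6 and a single bond to O3, and O3 carries the formal negative charge. The other two come from `[CH:5]#[C:4]C1OCCO1`: C5, the terminal alkyne carbon with its hydrogen, and C4, the inner alkyne carbon, which is joined to the acetal carbon of a dioxolane ring. The step drawn here, read from left to right, is a 1,3-dipolar cycloaddition of a nitrone to an alkyne. The drawn product is `C1=C(C2OCCO2)ON(C2CC2)C1`.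

Reading around its new ring from O3 gives O3, C4, C5, C6, N7 and back to O3. The dioxolane ring stays on C4 and the cyclopropyl group stays on N7. C5 carries one hydrogen on both sides of the reaction as drawn, and C6 keeps its two hydrogens. Two bonds form: C6-C5 joins the methylene carbon to the terminal alkyne carbon, and O3-C4 joins the oxygen to the carbon that bears the dioxolane ring. C6-N7 drops to a single bond. C5-C4 is a triple bond on the left and a double bond on the right. N7-O3 is drawn single on both sides. The formal charges on N7 and O3 are gone in the drawn product.

The drawing leaves the energies open, and these now have to come from the calculation. Throughout, energies are given in electronic energy at B3LYP-D3(BJ)/def2-SVP in the gas phase and a barrier is counted from the complex of the two partners, unless something else is named. In addition, by bond order is meant the Wiberg bond order in the IAO basis, by charge the IAO charge. The path has a single stage.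

Where does the transition state lie? The transition state is reached at 40% of the stretch of the path in which the bonds change. The atoms to watch at this point are the pairs C6 and C5, O3 and C4. Once 40% of the stretch of the path in which the bonds change lies behind, the electronic energy at B3LYP-D3(BJ)/def2-SVP in the gas phase has come to 12.8 kcal/mol above the complex of the two partners; C6-C5 measures 2.15 Å (bond order 0.37), O3-C4 measures 2.15 Å (0.29).

How high is the barrier? The calculation gives a barrier of 12.8 kcal/mol at B3LYP-D3(BJ)/def2-SVP in the gas phase, in electronic energy, above the complex of the two partners. Beside it stands a barrier of 16.1 kcal/mol at ωB97M-V/def2-TZVP//B3LYP-D3(BJ)/def2-SVP in the gas phase, in electronic energy, above the complex of the two partners.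

How far have the bond changes come at the transition state? Judged by how far the bond changes have come at the transition state, 32% on average (under 40% early, over 60% late), the transition state is early; the per cent of the stretch says where it lies on the way, which is another measure.

Again the pairs C6-C5 and O3-C4 are the ones to read. Once 96% of the stretch of the path in which the bonds change lies behind, the electronic energy at B3LYP-D3(BJ)/def2-SVP in the gas phase has come to 29.3 kcal/mol below the complex of the two partners; C6-C5 measures 1.55 Å (bond order 0.97), O3-C4 measures 1.50 Å (0.93). The path goes on beyond the point at 96% of that stretch: the energy there is still 14.1 kcal/mol above the minimum at the product end of the path. The step as a whole has a reaction energy of -43.4 kcal/mol at B3LYP-D3(BJ)/def2-SVP in the gas phase, in electronic energy, between the minima at the two ends of the path.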